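The forecaster pictured a dipole of three nitrogens facing a triple bond. I write the step out in full: `C/[N:9]=[N+:5](\C)[N-:2]c1ccccc1Cl.Br[C:7]#[CH:8]>>C[N:9]1[N:5](C)[N:2](c2ccccc2Cl)[CH:8]=[C:7]1Br`. The step drawn here, read from left to right, is a 1,3-dipolar cycloaddition of an azimine to an alkyne. Partner A is `C/[N:9]=[N+:5](\C)[N-:2]c1ccccc1Cl`, which bears N2, N5 and N9, and partner B is `[CH:8]#[C:7]Br`, which bears C7 and C8.

I read the drawing before anything else. N2 carries the ortho-chlorophenyl group and a formal negative charge. N5 stands in the middle, with a methyl group and a formal positive charge. N9 carries the other methyl group and is drawn double to N5. In partner B, C7 bears the bromine and C8 bears the hydrogen, and a triple bond joins them. Two bonds form: N9-C7 and N2-C8. That closes a ring of five atoms: N9, N5, N2, C8 and C7. N9-N5 drops to a single bond. C7-C8 is drawn double in the product. I keep that drawing in front of me and go back to the reasoning.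

The forecaster reasoned that the negative charge should lift the frontier orbital of partner A. It reasoned that the main flow of electrons would run from partner A into partner B. The forecaster judged that bromine would polarize the triple bond and make C8 the more electrophilic carbon. It argued that N2 should be the more nucleophilic end of the dipole. The forecaster expected N2-C8 to be the more advanced bond, and it expected N9-C7 to trail. The gap between them should be moderate, since the polarization by bromine would not be large. The forecaster expected a shorter N2-C8 and a longer N9-C7 at the saddle point.

Then came the energy. The forecaster reasoned that losing triple-bond character and distorting the bent dipole would cost something. It reasoned that a reactive dipole and a strongly exothermic ring closure would keep that cost in check. The forecaster inferred a barrier from those opposing terms. The forecaster concluded that the transition state should lie early because the reaction should be strongly downhill and the forming bonds still long.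

That is the forecast. I leave it there and turn to the calculation.

I go to the saddle point first. The calculation has N9-C7 at 2.11 Å at the transition state. The forecast of 2.40 Å for N9-C7 was 0.29 Å too long. For the other new bond, the optimised structure has N2-C8 at 2.22 Å. The forecast of 2.15 Å for N2-C8 was 0.07 Å too short, which counts as a hit. N2-C8 at the transition state, 2.22 Å, is longer than N9-C7, 2.11 Å. The forecast that N2-C8 would be the shorter of the two does not hold. Next I look at the finished ring, which has N9-C7 at 1.40 Å at the product end of the path and N2-C8 at 1.45 Å.

Lengths alone leave me short of a measure of progress, so I switch to bond orders. By bond order is meant the Wiberg bond order in the IAO basis, by charge the IAO charge, at B3LYP-D3(BJ)/def2-SVP. The two new bonds show an N9-C7 bond order of 0.35 at the transition state and an N2-C8 bond order of 0.29. The bonds already present in the partners show an N9-N5 bond order of 1.30, an N5-N2 bond order of 1.28 and a C7-C8 bond order of 2.46. I convert the new bonds into progress. N9-C7 has covered 32% of the way to its product bond order. N2-C8 has covered 29% of the way to its product bond order. The two forming bonds have made 31% of their change in bond order on average. I add a synchronicity of 0.95 at the transition state. At the transition state, N9-C7 and N2-C8 are about equally far along. The forecast that N2-C8 would be the more advanced bond does not hold. Along the path the bonds change in one stage.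

Where does the saddle point stand on the path? The blind forecast that the transition state would be early holds: this is an early transition state.

Now I want the energies. Unless something else is named, an energy here is an electronic energy with zero-point energy at ωB97M-V/def2-TZVP on geometries from B3LYP-D3(BJ)/def2-SVP in the gas phase, and a barrier is counted from the separated molecules. The step as a whole comes to a reaction energy of -58.7 kcal/mol in electronic energy with zero-point energy between the separate, relaxed molecules of the two sides at ωB97M-V/def2-TZVP//B3LYP-D3(BJ)/def2-SVP in the gas phase.

What does it cost to bring the partners into shape? The electronic distortion energy of partner A at B3LYP-D3(BJ)/def2-SVP in the gas phase, 13.5 kcal/mol, and that of partner B, 12.7 kcal/mol, are about the same. Against that stands an electronic interaction energy of -17.1 kcal/mol between the two distorted partners at the transition state at B3LYP-D3(BJ)/def2-SVP in the gas phase. The 13.5 kcal/mol of electronic energy to distort partner A, the 12.7 kcal/mol of electronic energy to distort partner B and the electronic interaction energy of -17.1 kcal/mol between them add up to the barrier of 9.1 kcal/mol in electronic energy above the separated molecules at B3LYP-D3(BJ)/def2-SVP in the gas phase.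

One number remains, the climb I set out to estimate. The calculation arrives at a barrier of 13.9 kcal/mol in electronic energy with zero-point energy above the separated molecules at ωB97M-V/def2-TZVP//B3LYP-D3(BJ)/def2-SVP in the gas phase. The blind forecast of 14.0 kcal/mol for the barrier in electronic energy with zero-point energy above the separated molecules at ωB97M-V/def2-TZVP//B3LYP-D3(BJ)/def2-SVP in the gas phase was 0.1 kcal/mol too high, which counts as a hit.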